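In `CC(=O)[N-:1][N+:8](C)=[CH2:6]` an acetyl group sits on the negatively charged N1, and the neighbouring N8 carries a positive charge, a methyl group and a double bond to the methylene end C6. In `c1cc([C:2]#[CH:5])co1` a furan ring sits on the inner alkyne carbon C2, while the terminal alkyne carbon C5 bears one hydrogen. The whole step is drawn as `CC(=O)[N-:1][N+:8](C)=[CH2:6].c1cc([C:2]#[CH:5])co1>>CC(=O)[N:1]1[N:8](C)[CH2:6][CH:5]=[C:2]1c1ccoc1`.

As drawn, from left to right, this step is a 1,3-dipolar cycloaddition of an azomethine imine to an alkyne.

The chain of N1, N8 and C6 supplies three atoms, and the alkyne supplies two. Its two ends differ, and the drawing fixes how they pair: C6-C5 forms between the methylene end and the terminal alkyne carbon, and N1-C2 forms between the acetyl-bearing nitrogen and the furan-bearing alkyne carbon. C6-N8, double in the azomethine imine, drops to a single bond. C5-C2, triple in the alkyne, is a double bond in the product. New in the product is a five-membered ring of two nitrogens and three carbons, in which C6 is a methylene carbon, C5 bears one hydrogen, C2 bears the furan ring, and N1 and N8 have lost their formal charges.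

Electronic energies in the gas phase, barriers from the separated molecules; both levels on geometries from B3LYP-D3(BJ)/def2-SVP. This step's barrier reads 6.8 kcal/mol at B3LYP-D3(BJ)/def2-SVP and 10.1 kcal/mol at B3LYP-D3(BJ)/def2-TZVP, a move by +3.3 kcal/mol. In its class, 392 steps computed alike, the same change comes to +4.2 kcal/mol in the median and to between +3.2 kcal/mol and +5.2 kcal/mol in eight of ten: this step lies inside that span. For a next step of this class computed alike, add the class's median to its barrier at B3LYP-D3(BJ)/def2-SVP and allow 1.0 kcal/mol either way for the barrier at B3LYP-D3(BJ)/def2-TZVP: of the steps counted, eight of ten or more bear that out. With no median added, this step's two barriers, 6.8 kcal/mol and 10.1 kcal/mol, are 3.3 kcal/mol apart; the sum with the median, 11.0 kcal/mol, is 0.9 kcal/mol off, within the allowance. This step is itself among the 392 steps counted.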